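A: Two bonds to boron carry this step, `c1cc([C:3]2=[CH:9][C@@H:2]([B:1]3OCCO3)[CH:7]=[CH:8]2)ccn1>>c1cc([C:3]2=[CH:8][C@H:7]([B:1]3OCCO3)[CH:2]=[CH:9]2)ccn1`: B1-C2 breaks and B1-C7 forms.

B: Read the rest of the drawing for me. What is attached to what?

A: On the left, a five-membered carbon ring runs from C2 through C9, C3, C8 and C7 and back to C2. B1 is bonded to C2, and it carries two oxygens that belong to a second five-membered ring of its own. C3 carries a pyridine ring on both sides of the arrow. The double bonds on the left are C3-C9 and C7-C8.

B: Then B1 passes from C2 to its neighbour C7. What has to happen in the carbon ring for that?

A: C2-C9 rises to a double bond, and C8-C3 rises to a double bond. C7-C8 drops to a single bond, and C3-C9 drops to a single bond. C2 and C7 stay bonded to each other throughout.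

B: What do we call the step?

A: The step drawn here, read from left to right, is a [1,5]-sigmatropic shift of a boryl group around a cyclopentadiene ring. The two sides of this step are mirror images of one molecule, which a drawing without stereo marks does not show: the step is degenerate.

B: That leaves two open questions. How high is the saddle point, and how far does that number differ from one level to another?

A: The saddle point and the minima on both sides were optimised at B3LYP-D3(BJ)/def2-SVP in the gas phase, and every other level is a single point on those structures. Unless something else is named, an energy here is an electronic energy at B3LYP-D3(BJ)/def2-SVP in the gas phase and a barrier is counted from the reactant at its lowest located minimum. The passage of B1 from C2 to C7 costs a 13.3 kcal/mol barrier at B3LYP-D3(BJ)/def2-SVP in the gas phase, in electronic energy, above the reactant at its lowest located minimum.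

B: Start with the basis set. What do the single points with the other two basis sets give?

A: One of them gives a 14.0 kcal/mol barrier at B3LYP-D3(BJ)/6-31G(d)//B3LYP-D3(BJ)/def2-SVP in the gas phase, in electronic energy, above the reactant at its lowest located minimum. The other comes out at a 15.0 kcal/mol barrier at B3LYP-D3(BJ)/def2-TZVP//B3LYP-D3(BJ)/def2-SVP in the gas phase, in electronic energy, above the reactant at its lowest located minimum.

B: And with a new functional on the original basis set?

A: That single point gives a 10.0 kcal/mol barrier at PBE0-D3(BJ)/def2-SVP//B3LYP-D3(BJ)/def2-SVP in the gas phase, in electronic energy, above the reactant at its lowest located minimum.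

B: One level remains, and it differs in both functional and basis set.

A: It brings a 13.4 kcal/mol barrier at ωB97M-V/def2-TZVP//B3LYP-D3(BJ)/def2-SVP in the gas phase, in electronic energy, above the reactant at its lowest located minimum.

B: What lies between the two ends of the step?

A: The level of the optimisation gives a 0.0 kcal/mol reaction energy at B3LYP-D3(BJ)/def2-SVP in the gas phase, in electronic energy, between the reactant and the product, each at its lowest located minimum. The two other basis sets bring a 0.0 kcal/mol reaction energy at B3LYP-D3(BJ)/6-31G(d)//B3LYP-D3(BJ)/def2-SVP in the gas phase, in electronic energy, between the reactant and the product, each at its lowest located minimum and a 0.0 kcal/mol reaction energy at B3LYP-D3(BJ)/def2-TZVP//B3LYP-D3(BJ)/def2-SVP in the gas phase, in electronic energy, between the reactant and the product, each at its lowest located minimum. The remaining two levels bring a 0.0 kcal/mol reaction energy at PBE0-D3(BJ)/def2-SVP//B3LYP-D3(BJ)/def2-SVP in the gas phase, in electronic energy, between the reactant and the product, each at its lowest located minimum and a 0.0 kcal/mol reaction energy at ωB97M-V/def2-TZVP//B3LYP-D3(BJ)/def2-SVP in the gas phase, in electronic energy, between the reactant and the product, each at its lowest located minimum.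

B: Now set each barrier against the level of the geometry, in the same sequence. How do the basis sets stand?

A: With B3LYP-D3(BJ)/def2-SVP as the reference, B3LYP-D3(BJ)/6-31G(d)//B3LYP-D3(BJ)/def2-SVP moves the barrier, counted from the reactant at its lowest located minimum, by no more than 0.7 kcal/mol, in electronic energy in the gas phase: the two values count as about the same. Next, with B3LYP-D3(BJ)/def2-SVP as the reference, B3LYP-D3(BJ)/def2-TZVP//B3LYP-D3(BJ)/def2-SVP gives a barrier, counted from the reactant at its lowest located minimum, that is 1.7 kcal/mol higher, in electronic energy in the gas phase.

B: And the new functional on the original basis set?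

A: With B3LYP-D3(BJ)/def2-SVP as the reference, PBE0-D3(BJ)/def2-SVP//B3LYP-D3(BJ)/def2-SVP gives a barrier, counted from the reactant at its lowest located minimum, that is 3.3 kcal/mol lower, in electronic energy in the gas phase.

B: And the last level?

A: With B3LYP-D3(BJ)/def2-SVP as the reference, ωB97M-V/def2-TZVP//B3LYP-D3(BJ)/def2-SVP moves the barrier, counted from the reactant at its lowest located minimum, by no more than 0.1 kcal/mol, in electronic energy in the gas phase: the two values count as about the same.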